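`C[N@+:2]1(C#N)[CH-:4][C@H:6]1C(N)=O`

The bond to break here is N2-C6, in `C[N@+:2]1(C#N)[CH-:4][C@H:6]1C(N)=O>>C[N:2](C#N)/[CH:4]=[CH:6]\C(N)=O`. The class of this step gathers steps that start from one molecule, drawn from a public data set and recomputed alike, in each of which, as here, a carbon-nitrogen bond breaks and a carbon-carbon single bond becomes a double bond. In the steps of one class the same bonds change and the same ones share an atom; the members have at most 10 non-hydrogen atoms.

The reactant is a three-membered ring closed by N2, C4 and C6, with a formal positive charge on N2 and a formal negative charge on C4. N2 is a ring nitrogen with four bonds: it carries a methyl group and a cyano group beside its two ring bonds. C4 is the ring carbon with the negative charge, and it bears one hydrogen and no other group. C6 bears one hydrogen and the primary amide group, attached through the amide carbon. N2 and C6 are both drawn as stereocentres. One molecule goes to one molecule, with nothing added or lost. N2-C6 breaks. C4-C6 rises to a double bond. At the saddle point the reacting atoms form a ring of three atoms. The product is an open chain with no formal charges, and what is new in it is the carbon-carbon double bond: C4 now bears N2 and one hydrogen, C6 bears the amide group and one hydrogen, and N2 and the amide group are drawn cis across that double bond.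

Gas phase, electronic energies, barriers from the minimum at the reactant end of the path; the geometries come from B3LYP-D3(BJ)/def2-SVP. -0.4 kcal/mol: by so much this step's barrier moves from M06-2X/def2-TZVP, 20.2 kcal/mol, to ωB97M-V/def2-TZVP, 19.8 kcal/mol. Among the 87 steps of its class computed alike the median move is -0.9 kcal/mol; between -1.5 kcal/mol and -0.3 kcal/mol lie eight of ten: this step lies inside that span. What carries over to a next step computed alike is the barrier at M06-2X/def2-TZVP plus the class's median, with an allowance of 0.6 kcal/mol, as an estimate of the barrier at ωB97M-V/def2-TZVP: it held in eight of ten or more of these steps. If nothing is added, this step's barrier at M06-2X/def2-TZVP is 0.4 kcal/mol off the one at ωB97M-V/def2-TZVP; the class's median added gives a sum of 19.3 kcal/mol, 0.5 kcal/mol away: within the allowance; for this one step adding the median widens the miss. The 87 steps counted include this step.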